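`CCC[C:4]([C:1](C)=[CH2:2])=[N+:7]=[N-:5]`

At the reactant end of the path stands an open chain in which a diazo group and a carbon-carbon double bond sit on neighbouring carbons. C4 bears the propyl chain, is bonded to C1 and is doubly bonded to N7, the central nitrogen of the diazo group. N7 carries the formal positive charge, and the terminal nitrogen N5 carries the formal negative charge. C1 bears a methyl group and is doubly bonded to C2, a methylene end. C2 and N5 stand at the two ends of the unsaturated chain that runs through C1, C4 and N7.

The reaction as drawn is `CCC[C:4]([C:1](C)=[CH2:2])=[N+:7]=[N-:5]>>CCC[C:4]1=[C:1](C)[CH2:2][N:5]=[N:7]1`. As drawn, from left to right, this step is a 1,5-electrocyclisation of a vinyldiazo compound to a 3H-pyrazole.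

The drawn product is a five-membered ring. Its ring atoms run C4, C1, C2, N5, N7 and back to C4. In the drawing, C2-N5 forms, and this new bond closes the ring. C2-C1 and C4-N7 each drop to a single bond, and C1-C4 rises to a double bond. N7 and N5 are joined by a double bond in both drawings. Neither nitrogen carries a formal charge in the product. C2 is now a ring methylene between C1 and N5, C4 keeps the propyl chain and C1 keeps the methyl group. Reactant and product hold the same atoms, and no atom is lost in the drawing.

The structures leave open where the transition state lies on the path, how far the new bond has come there and how high the climb is. In what comes next, the level is B3LYP-D3(BJ)/def2-SVP in the gas phase, the energies are given in electronic energy and a barrier is counted from the minimum at the reactant end of the path, unless something else is named. In addition, by bond order is meant the Wiberg bond order in the IAO basis.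

Where on the path does the transition state lie? The transition state is reached at 40% of the stretch of the path in which the bonds change. How far has the forming bond come at that point? Early or late is judged here by the bond order: the forming bond has come 38% of its way at the transition state (early under 40%, late over 60%), which makes it early; the place on the way, in per cent of the stretch, is a second measure. How high does the transition state stand? The calculation gives a 23.4 kcal/mol barrier at B3LYP-D3(BJ)/def2-SVP in the gas phase, in electronic energy, above the minimum at the reactant end of the path. Beside it stands a 24.0 kcal/mol barrier at ωB97M-V/def2-TZVP//B3LYP-D3(BJ)/def2-SVP in the gas phase, in electronic energy, above the minimum at the reactant end of the path.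

Along the path the bonds change in one stage. At what point of the stretch has C2-N5 made half of its change? C2-N5 reaches half of its change at 49% of the stretch of the path in which the bonds change. Looking at C2 and N5 again, at 50% of the stretch of the path in which the bonds change, the electronic energy at B3LYP-D3(BJ)/def2-SVP in the gas phase is 22.3 kcal/mol above the minimum at the reactant end of the path, with C2-N5 at 2.13 Å (bond order 0.56).

The methylene carbon C2 and the terminal nitrogen N5 remain the pair to follow. For this pair, at 99% of that stretch the energy is -5.9 kcal/mol, with C2-N5 at 1.57 Å (bond order 0.96). The point at 99% of that stretch is not the path's end: its energy stands 5.1 kcal/mol above the minimum at the product end of the path. The step comes out with a reaction energy of -11.0 kcal/mol at B3LYP-D3(BJ)/def2-SVP in the gas phase, in electronic energy, between the minima at the two ends of the path.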